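The one bond to be made in `C/[N:7]=[C:9](\C1CC1)[CH-:5][N+:6]#[C:2]c1cccc(Cl)c1>>C[n:7]1[c:9](C2CC2)[cH:5][n:6][c:2]1-c1cccc(Cl)c1` is C2-N7, and no bond has to be broken outright. The step drawn here, read from left to right, is a ring closure of a C-imidoyl nitrile ylide to an imidazole.

The reactant is an open chain. N7 carries a methyl group and is double-bonded to C9, and C9 carries a cyclopropyl ring and is joined to C5. C5 bears one hydrogen and a formal negative charge. Its neighbour N6 bears a formal positive charge and is triple-bonded to C2, which carries the chlorophenyl ring. Forming C2-N7 ties the two ends of this chain to each other. The product is a five-membered ring. In the drawing of that ring, C5-C9 gains double-bond character and C9-N7 drops to a single bond, while C2-N6 goes from a triple bond to a ring bond.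

Several questions are open. How far apart are C2 and N7 at the saddle point? How much of the new bond exists there, and what has happened along the chain? Which end gives up electrons as the two atoms meet? How high is the barrier, and where does the step end?

The optimised structure has a C2-N7 distance of 2.68 Å at the transition state, and the closed ring has a C2-N7 distance of 1.38 Å at the product end of the path. For what comes next, by bond order is meant the Wiberg bond order in the IAO basis, by charge the IAO charge, at B3LYP-D3(BJ)/def2-SVP. The saddle structure carries a bond order of 0.14 for C2-N7 at the transition state, and C2-N7 has made 6% of its change in bond order. Along the chain the calculation finds a bond order of 2.13 for C2-N6, a bond order of 1.14 for C5-C9 and a bond order of 1.70 for C9-N7. As for its place on the path, the saddle point is early.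

Charge on the carbon end runs from C2 with a charge of 0.03 e at the reactant end of the path to C2 with a charge of 0.14 e at the transition state. On the nitrogen end it runs from N7 with a charge of -0.34 e at the reactant end of the path to N7 with a charge of -0.35 e at the transition state.

Now the energies. Throughout, the setting, unless another is named: enthalpy, ωB97X-D/def2-TZVP//B3LYP-D3(BJ)/def2-SVP, the gas phase, with a barrier measured from the minimum at the reactant end of the path. The climb to the saddle point comes out as a barrier that comes to 1.6 kcal/mol above the minimum at the reactant end of the path, in enthalpy at ωB97X-D/def2-TZVP//B3LYP-D3(BJ)/def2-SVP in the gas phase. The step closes with a reaction energy that comes to -64.9 kcal/mol between the minima at the two ends of the path, in enthalpy at ωB97X-D/def2-TZVP//B3LYP-D3(BJ)/def2-SVP in the gas phase.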